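How much does one group on the middle carbon of an allyl unit change the barrier when that unit moves from an oxygen to a sulfur? Take the methoxy member, `CO[C:4](=[CH2:5])[CH2:7][O:2][S@:3](=O)C(C)(C)C>>CO[C:4]([CH2:5][S:3](=O)(C(C)(C)C)=[O:2])=[CH2:7]`. The ethyl member differs in one place only and goes from `C=C(CC)CO[S@](=O)C(C)(C)C` to `C=C(CC)CS(=O)(=O)C(C)(C)C`.

Read the drawing as you would read any scheme. S3 starts on O2, and O2 sits on C7. C5 is the methylene end of the alkene. C5-S3 forms and C7-O2 breaks. C4-C7 rises to a double bond, C5-C4 drops to a single bond, and O2-S3 rises to a double bond, leaving a sulfur with two oxygens and an alkene shifted along by one carbon. The reacting atoms form a ring of five atoms at the transition state: C5, C4, C7, O2 and S3.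

The group we swap stands on C4. No bond to C4 is made or cut outright, and the carbons that gain and lose a bond, C5 and C7, are its two neighbours. In one member an oxygen is attached to C4, in the other a carbon.

Three things are open. Does the swap move the barrier, and which way? Which of the two bonds has got further by the transition state? What charge do the carbons on either side of C4 carry?

The setting, unless another is named: electronic energy, ωB97M-V/def2-TZVP//B3LYP-D3(BJ)/def2-SVP, the gas phase, with a barrier measured from the reactant at its lowest located minimum. In the calculation, going from the methoxy member to the ethyl member lowers the barrier in electronic energy above the reactant at its lowest located minimum at ωB97M-V/def2-TZVP//B3LYP-D3(BJ)/def2-SVP in the gas phase by 4.1 kcal/mol, from 40.2 kcal/mol to 36.1 kcal/mol. The geometry method gives its own pair of barriers, and the barrier in electronic energy above the reactant at its lowest located minimum at B3LYP-D3(BJ)/def2-SVP in the gas phase for the ethyl member, 33.5 kcal/mol, is lower than that for the methoxy member, 36.8 kcal/mol.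

Now the transition states. By bond order is meant the Wiberg bond order in the IAO basis, by charge the IAO charge, at B3LYP-D3(BJ)/def2-SVP. Of C5-S3 and C7-O2, which has moved further in each member? At the transition state of the methoxy member, C7-O2 is further along than C5-S3, and at the transition state of the ethyl member, C5-S3 is less advanced than C7-O2. Where on the path do they sit? The transition state is central in both members. How evenly do the bonds change? The methoxy member shows a synchronicity of 0.55 at the transition state of the methoxy member, and the ethyl member shows a synchronicity of 0.60 at the transition state of the ethyl member. The two members are about the same in the mean share of their change in bond order that the two forming and breaking bonds have made, the charge on O2 and the charge on S3, all at the transition state.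

Where does the step end? The reaction energy in electronic energy between the reactant and the product, each at its lowest located minimum at ωB97M-V/def2-TZVP//B3LYP-D3(BJ)/def2-SVP in the gas phase for the methoxy member, -11.8 kcal/mol, and that for the ethyl member, -11.1 kcal/mol, are about the same.

That leaves the two neighbours of C4. C7 is the carbon that lets go of O2. The charge on C7 at the transition state of the ethyl member, -0.12 e, is more positive than that at the transition state of the methoxy member, -0.15 e. C5 is the carbon that takes up S3. The charge on C5 at the transition state of the ethyl member, -0.25 e, is more positive than that at the transition state of the methoxy member, -0.32 e.

Does the charge on C5 go along with the barrier here?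

In this pair the lower barrier in electronic energy above the reactant at its lowest located minimum at ωB97M-V/def2-TZVP//B3LYP-D3(BJ)/def2-SVP in the gas phase goes with the less negative charge on C5 at the transition state.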